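Question: for the step `COc1cccc([N+:8](=[CH2:7])[CH-:1]/[CH:2]=[CH:4]/C)c1>>COc1cccc([N:8]2[CH2:7][C@H:4](C)[CH:2]=[CH:1]2)c1`, how high is the barrier, and how far does that number shift from one level of theory to the next?

Answer: One bond has to be made, C7-C4, and none has to be broken. C7 is the methylene end bonded to N8, and C4 is the carbon bearing the methyl group at the other end of the chain N8, C1, C2, C4. C7-C4 closes a ring of five atoms in the drawn product: N8, C7, C4, C2 and C1. Around that ring the drawn bonds rearrange: N8-C7 drops to a single bond, C2-C4 drops to a single bond, and C1-C2 rises to a double bond. The formal charges on N8 and C1 are gone in the product, which is neutral. The aryl ring with its methoxy group stands on N8 on both sides.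

The step drawn here, read from left to right, is a 1,5-electrocyclisation of a C-vinyl azomethine ylide.

The saddle point and the minima on both sides were optimised at B3LYP-D3(BJ)/def2-SVP in the gas phase. Every other level here is a single point on those structures. Two questions are open. How high is the barrier at the level of the optimisation, and where does the product lie against the reactant? What does each further level make of the same structures?

What follows is electronic energy at B3LYP-D3(BJ)/def2-SVP in the gas phase, with each barrier counted from the reactant at its lowest located minimum, wherever nothing else is named. On the optimised structures the calculation arrives at a barrier of 9.5 kcal/mol at B3LYP-D3(BJ)/def2-SVP in the gas phase, in electronic energy, above the reactant at its lowest located minimum. For the whole step it finds a reaction energy of -41.5 kcal/mol at B3LYP-D3(BJ)/def2-SVP in the gas phase, in electronic energy, between the reactant and the product, each at its lowest located minimum.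

Now the basis set alone changes. Single points give a barrier of 9.9 kcal/mol at B3LYP-D3(BJ)/def2-TZVP//B3LYP-D3(BJ)/def2-SVP in the gas phase, in electronic energy, above the reactant at its lowest located minimum and a reaction energy of -39.0 kcal/mol at B3LYP-D3(BJ)/def2-TZVP//B3LYP-D3(BJ)/def2-SVP in the gas phase, in electronic energy, between the reactant and the product, each at its lowest located minimum. Going from B3LYP-D3(BJ)/def2-SVP to B3LYP-D3(BJ)/def2-TZVP//B3LYP-D3(BJ)/def2-SVP, in electronic energy in the gas phase, moves the barrier, counted from the reactant at its lowest located minimum, by 0.4 kcal/mol: the two values count as about the same.

Keeping that basis set, the next level brings in a different functional. This single point comes to a barrier of 7.9 kcal/mol at ωB97M-V/def2-TZVP//B3LYP-D3(BJ)/def2-SVP in the gas phase, in electronic energy, above the reactant at its lowest located minimum, beside a reaction energy of -49.0 kcal/mol at ωB97M-V/def2-TZVP//B3LYP-D3(BJ)/def2-SVP in the gas phase, in electronic energy, between the reactant and the product, each at its lowest located minimum. Going from B3LYP-D3(BJ)/def2-SVP to ωB97M-V/def2-TZVP//B3LYP-D3(BJ)/def2-SVP, in electronic energy in the gas phase, lowers the barrier, counted from the reactant at its lowest located minimum, by 1.6 kcal/mol.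

Another basis set comes in with the remaining two levels. One of them gives a barrier of 9.2 kcal/mol at M06-2X/6-311+G(d,p)//B3LYP-D3(BJ)/def2-SVP in the gas phase, in electronic energy, above the reactant at its lowest located minimum and a reaction energy of -46.4 kcal/mol at M06-2X/6-311+G(d,p)//B3LYP-D3(BJ)/def2-SVP in the gas phase, in electronic energy, between the reactant and the product, each at its lowest located minimum. Going from B3LYP-D3(BJ)/def2-SVP to M06-2X/6-311+G(d,p)//B3LYP-D3(BJ)/def2-SVP, in electronic energy in the gas phase, moves the barrier, counted from the reactant at its lowest located minimum, by 0.3 kcal/mol: the two values count as about the same.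

The other, on the same basis set, gives a barrier of 8.8 kcal/mol at ωB97X-D/6-311+G(d,p)//B3LYP-D3(BJ)/def2-SVP in the gas phase, in electronic energy, above the reactant at its lowest located minimum and a reaction energy of -48.1 kcal/mol at ωB97X-D/6-311+G(d,p)//B3LYP-D3(BJ)/def2-SVP in the gas phase, in electronic energy, between the reactant and the product, each at its lowest located minimum. Going from B3LYP-D3(BJ)/def2-SVP to ωB97X-D/6-311+G(d,p)//B3LYP-D3(BJ)/def2-SVP, in electronic energy in the gas phase, moves the barrier, counted from the reactant at its lowest located minimum, by 0.7 kcal/mol: the two values count as about the same.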